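Let us begin with what the forecaster could see, and what it could not. It had the two structures, `C=[C:7]=[N:1]/[CH:9]=[CH:3]\C` and `C=[C:7]1[N:1]=[CH:9][CH:3]1C`, the list of bonds that change, and the questions to be answered. It had no energy, no length and no bond order from any calculation.

We can read the drawing ourselves. The chain runs C7, N1, C9, C3. C7 is the middle carbon of a cumulated unit and carries a terminal methylene group. C3 is the alkene carbon that bears the methyl group. The ends of the chain join, so C3-C7 forms and a ring of four atoms closes. In the drawn structures C9-C3 drops to a single bond, C9-N1 rises to a double bond, and N1-C7 drops to a single bond. The methylene group on C7 stays outside the ring.

Now the forecast. The forecaster pictured an electrocyclic closure of a four-atom chain. It reasoned that such a closure should cost a good deal, since a small ring is made and the conjugation of the open chain would be interrupted. The forecaster thought that the cumulated carbon would help, because its second, orthogonal pi system could take up the new bond. The forecaster argued that the methyl group on C3 would point inward in the reactive arrangement and would add to the cost. From these three considerations the forecaster reasoned toward its barrier. For the new bond, the forecaster assumed the usual length of closures of this kind and expected the cumulated carbon to change it only slightly. The forecaster expected a roughly thermoneutral step with the new bond about midway, so it guessed that the saddle point would be central.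

We turn to the calculation and start with geometry. The reacting atoms form a ring of four atoms at the saddle point, and the path runs in one stage. The calculation gives C3-C7 at 2.09 Å at the transition state, against C3-C7 at 1.54 Å at the product end of the path. The mode that carries the molecule across shows a single imaginary frequency of 691i cm-1.

How far along are the bonds there? A word on definitions: the charges are IAO charges and the bond orders are of Wiberg's kind, in the IAO basis, at B3LYP-D3(BJ)/def2-SVP. The calculation gives a C3-C7 bond order of 0.49 at the transition state, and C3-C7 stands at 46% of its change in bond order. Around the rest of the ring it gives a C9-C3 bond order of 1.38, a C9-N1 bond order of 1.42 and an N1-C7 bond order of 1.48. For the two carbons that join, the calculation gives a charge of -0.17 e on C3 and a charge of 0.19 e on C7.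

Now we need energies, and the convention is this: energies are given in electronic energy at ωB97M-V/def2-TZVP//B3LYP-D3(BJ)/def2-SVP in the gas phase, unless something else is named, and a barrier is counted from the minimum at the reactant end of the path. The calculation gives a 42.1 kcal/mol barrier in electronic energy above the minimum at the reactant end of the path at ωB97M-V/def2-TZVP//B3LYP-D3(BJ)/def2-SVP in the gas phase. Across the whole step it gives a reaction energy of -1.0 kcal/mol in electronic energy between the minima at the two ends of the path at ωB97M-V/def2-TZVP//B3LYP-D3(BJ)/def2-SVP in the gas phase.

That leaves the verdicts, item by item. On the length of the new bond, the blind forecast of 2.15 Å for C3-C7 at the transition state came out 0.06 Å too long, which counts as a hit. On where the saddle point lies along the path, the blind forecast that the transition state would be central holds: the saddle point is central. On the height of the climb, the blind forecast of 32.0 kcal/mol for the barrier in electronic energy above the minimum at the reactant end of the path at ωB97M-V/def2-TZVP//B3LYP-D3(BJ)/def2-SVP in the gas phase came out 10.1 kcal/mol too low.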